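`O=[C:6]1[CH:5]=[C:8](c2ccoc2)[C@@H:3]1F`

The bonds that change are C6-C3, C6-C5, C8-C3 and C5-C8, in the reaction `O=[C:6]1[CH:5]=[C:8](c2ccoc2)[C@@H:3]1F>>O=[C:6]=[CH:5]/[C:8](c1ccoc1)=[CH:3]\F`. The reactant `O=[C:6]1[CH:5]=[C:8](c2ccoc2)[C@@H:3]1F` is a cyclobutenone: a four-membered ring of C6, C5, C8 and C3, in which C6 carries the carbonyl oxygen, C5 carries a hydrogen, C8 carries the furan ring, and C3 carries a hydrogen and the fluorine. The ring double bond lies between C5 and C8, and C3 is drawn as a stereocentre. Each side is neutral, with no formal charge on any atom, and both sides hold the same atoms, so the step is the isomerisation of one molecule.

C6-C3 breaks, and it is the one bond of the step that does. No pair of atoms that stand apart in the reactant becomes bonded. The ring is therefore lost, and the four carbons remain joined as an open chain: C6 to C5, C5 to C8, C8 to C3. The electron pair of the broken bond has a neighbour to go to, and C8-C3 rises to a double bond. The pair of the ring double bond shifts along the chain: C5-C8 drops to a single bond, and C6-C5 rises to a double bond. C6 now bears two double bonds, one to oxygen and one to C5, and that is a ketene: the product `O=[C:6]=[CH:5]/[C:8](=[CH:3]\F)c1ccoc1` is a vinylketene with the furan ring on C8. C3 is no longer a stereocentre, and the C8-C3 double bond is drawn with the fluorine on the same side as C5. The furan ring and the carbon-fluorine bond are drawn alike on both sides.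

How high is the barrier to this opening of the ring?

Energies are electronic, at B3LYP-D3(BJ)/def2-SVP; the barrier is counted from the minimum at the reactant end of the path; each number in a solvent rests on single points at the gas-phase geometries and is set against the gas phase; 0.5 kcal/mol or less counts as about the same.

The calculation gives the ring opening a barrier of 33.7 kcal/mol in the gas phase.

In acetonitrile the conductor-like model raises the barrier by 1.6 kcal/mol and SMD raises it by 2.2 kcal/mol.

In toluene the conductor-like model raises the barrier by 0.9 kcal/mol and SMD raises it by 1.6 kcal/mol.

In the conductor-like model the barrier comes out 0.7 kcal/mol higher in acetonitrile than in toluene.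

Charges are IAO charges.

The labelled atoms are the four ring carbons of the reactant as drawn, C3, C5, C6 and C8, and the bonds that change at them are C6-C3, C6-C5, C8-C3 and C5-C8.

The labelled atoms bear about as much charge, whatever its sign, at the transition state as at the reactant end of the path.

In every 100 steps computed alike whose labelled atoms bear about as much charge, signs aside, at the transition state, acetonitrile in the conductor-like model lowers the barrier in 51, raises it in 16 and leaves it about the same in 33: this step belongs to the 16 with the higher barrier; in SMD acetonitrile raises this step's barrier.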